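`CC(C)(C)C(=O)[CH:9]=[CH2:6].C[C:4](=[O:3])[O:5][OH:10]>>CC(C)(C)C(=O)[C@@H:9]1[CH2:6][O:10]1.C[C:4]([OH:3])=[O:5]`

`CC(C)(C)C(=O)[CH:9]=[CH2:6].FC(F)(F)[C:4](=[O:3])[O:5][OH:10]>>CC(C)(C)C(=O)[C@@H:9]1[CH2:6][O:10]1.FC(F)(F)[C:4]([OH:3])=[O:5]`

Taken from left to right as drawn, each of the two reactions is an epoxidation of an alkene by a peracid (the Prilezhaev reaction).

Both reactions start from the same ketone: a tert-butyl group on one side of the carbonyl carbon and, on the other, a vinyl group whose double bond is C6-C9, with C9 on the carbonyl carbon and C6 as the methylene end. Next to this ketone on the left-hand side stands a peracid, with C4 as its carbonyl carbon: O3 is double-bonded to C4, and a chain runs from C4 through O5 and O10 to H10. On the right-hand side stand the epoxide, its ring made of C6, C9 and O10, and a carboxylic acid, in which O5 is double-bonded to C4 and the former H10 sits on O3.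

Three bonds are new on the right-hand side: C6-O10 and C9-O10, which close the ring, and H10-O3. Two are gone: O10-H10 and O10-O5. C6-C9 drops to a single bond, C4-O3 drops to a single bond, and O5-C4 rises to a double bond. All of this applies to both reactions.

The one group that is changed stands on C4: a methyl group in the methyl member, a trifluoromethyl group in the trifluoromethyl member. It stays on C4 on both sides of each reaction. That places it on an atom whose bonds change, next to O3 and O5, and further off from O10, C6 and C9.

The structures of reactants and products were optimised once, at B3LYP-D3(BJ)/def2-SVP, and both levels use them; the four reaction energies are electronic energies, computed for the gas phase; a difference of 1.0 kcal/mol or less is too close to call; above that, the lower reaction energy is the more negative or less positive one; a reaction energy is, for both members, the difference between the separate, relaxed molecules of the two sides, left-hand side subtracted from right-hand side.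

Taken at M06-2X/def2-TZVP, the reaction energy is -50.8 kcal/mol in the methyl member's case and -54.3 kcal/mol in the trifluoromethyl member's; the difference comes to 3.5 kcal/mol, and the lower value belongs to the trifluoromethyl member.

For the reaction energy at ωB97M-V/def2-TZVP the calculation returns -46.9 kcal/mol for the methyl member and -50.3 kcal/mol for the trifluoromethyl member; the two differ by 3.4 kcal/mol, with the trifluoromethyl member the lower.

The difference, the trifluoromethyl member's reaction energy less the methyl member's, is what a formal exchange would cost or give: the trifluoromethyl member's reaction forwards together with the methyl member's backwards.

Between M06-2X/def2-TZVP and ωB97M-V/def2-TZVP the shifts in reaction energy are +3.9 kcal/mol for the methyl member, +4.0 kcal/mol for the trifluoromethyl member; that takes the difference from -3.5 kcal/mol to -3.4 kcal/mol: a change of 0.1 kcal/mol.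

Within the class (756 counted pairs from 492 reactions), signs aside, the median is 3.1 kcal/mol for a reaction energy's shift and 0.2 kcal/mol for a difference's change, and 0.4 kcal/mol bounds the change in eight pairs out of ten; a lower member can be named at M06-2X/def2-TZVP in 420 pairs: at ωB97M-V/def2-TZVP the same member is lower in 391, the other in none, and the call is too close in 29; this pair is one of the pairs counted for the class.

Given a further pair from this class, the difference at M06-2X/def2-TZVP is kept as the estimate at ωB97M-V/def2-TZVP, with 0.4 kcal/mol either way covering eight cases out of ten; the lower member stays the lower in 391 of 420 pairs that can be ranked; one reaction energy alone shifts by 3.1 kcal/mol in the median, at least double the 0.2 kcal/mol of a difference; agreement between the two settings is counted; the accuracy of either level is a separate matter.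

Held against that rule, this pair's difference changes by 0.1 kcal/mol, within the rule's 0.4 kcal/mol; at M06-2X/def2-TZVP as at ωB97M-V/def2-TZVP, the lower reaction energy belongs to the trifluoromethyl member.

How often such an estimate holds was counted on some computed cases of the class; for further cases it may hold less often.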